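`C[N+:4](C(O)O)([O-:2])[CH3:8]`

Two bonds, that is all I have to keep track of. C8-N4 breaks. C8-O2 forms. I write the step out with its labels: `C[N+:4](C(O)O)([O-:2])[CH3:8]>>C[N:4](C(O)O)[O:2][CH3:8]`.

I read the reactant, `C[N+:4](C(O)O)([O-:2])[CH3:8]`. N4 carries a formal positive charge and four substituents: two methyl groups, the carbon that bears two hydroxyl groups, and O2. O2 carries the formal negative charge and is bonded to N4 alone. C8 is one of the two methyl carbons on N4.

Now the product, `C[N:4](C(O)O)[O:2][CH3:8]`. N4 has three substituents and no formal charge. O2 is still bonded to N4, and it now holds C8 as well. Both formal charges are gone. The other methyl group and the carbon with the two hydroxyl groups stay where they were. So the methyl group moves from nitrogen to the neighbouring oxygen. Nothing else in the skeleton changes.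

The atoms that take part are C8, N4 and O2. N4 and O2 are bonded throughout. That much I can read off the drawing. The height of the saddle point I cannot read off.

The saddle point and the minima on both sides were optimised at B3LYP-D3(BJ)/def2-SVP. The other levels are single points on those geometries. One convention before any energy: energies are given in electronic energy at B3LYP-D3(BJ)/def2-SVP in the gas phase, unless something else is named, and a barrier is counted from the minimum at the reactant end of the path.

What is open? How high is the barrier for this methyl shift? How far does the number differ from level to level? And what does the reaction energy come to at each of them?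

I take the shifts one level at a time, each counted from the geometry's own level. I start with the level that keeps the same basis set: in electronic energy in the gas phase, the change from B3LYP-D3(BJ)/def2-SVP to B3LYP/def2-SVP//B3LYP-D3(BJ)/def2-SVP moves the barrier, counted from the minimum at the reactant end of the path, by 0.7 kcal/mol, which counts as about the same. Next I go to a level with another name in both parts: in electronic energy in the gas phase, the change from B3LYP-D3(BJ)/def2-SVP to M06-2X/def2-TZVP//B3LYP-D3(BJ)/def2-SVP raises the barrier, counted from the minimum at the reactant end of the path, by 5.2 kcal/mol. Then the remaining level: in electronic energy in the gas phase, the change from B3LYP-D3(BJ)/def2-SVP to ωB97M-V/def2-TZVP//B3LYP-D3(BJ)/def2-SVP raises the barrier, counted from the minimum at the reactant end of the path, by 2.4 kcal/mol.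

Now the barriers themselves, in the same order. For the saddle point of the methyl transfer, the barrier in electronic energy above the minimum at the reactant end of the path in the gas phase, always with the saddle point and the minima on both sides as optimised at B3LYP-D3(BJ)/def2-SVP, comes to 58.0 kcal/mol at B3LYP-D3(BJ)/def2-SVP, 57.3 kcal/mol at B3LYP/def2-SVP, 63.2 kcal/mol at M06-2X/def2-TZVP and 60.5 kcal/mol at ωB97M-V/def2-TZVP.

The reaction energies get a paragraph of their own. I keep the order of levels. From `C[N+](C)([O-])C(O)O` to `CON(C)C(O)O`, the geometry's own level yields a reaction energy of -19.4 kcal/mol in electronic energy between the minima at the two ends of the path at B3LYP-D3(BJ)/def2-SVP in the gas phase. The second level in my list has a reaction energy of -21.2 kcal/mol in electronic energy between the minima at the two ends of the path at B3LYP/def2-SVP//B3LYP-D3(BJ)/def2-SVP in the gas phase. At the third I find a reaction energy of -14.8 kcal/mol in electronic energy between the minima at the two ends of the path at M06-2X/def2-TZVP//B3LYP-D3(BJ)/def2-SVP in the gas phase. The fourth closes the list with a reaction energy of -15.4 kcal/mol in electronic energy between the minima at the two ends of the path at ωB97M-V/def2-TZVP//B3LYP-D3(BJ)/def2-SVP in the gas phase.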